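In the reactant `C/[N:7]=[CH:4]/[CH:9]=[C:8](\[CH3:3])C1CCCC1`, N7 carries a methyl group and a double bond to C4. C4 is joined to C9, which is double-bonded to C8, and C8 bears a cyclopentyl ring and the methyl carbon C3, which holds H3. The whole step is `C/[N:7]=[CH:4]/[CH:9]=[C:8](/C1CCCC1)[CH3:3]>>C[NH:7]/[CH:4]=[CH:9]\[C:8](C1CCCC1)=[CH2:3]`.

As drawn, from left to right, this step is a [1,5] sigmatropic shift of hydrogen from a methyl group, cis to the imine carbon and facing the lone pair of nitrogen, to the nitrogen of a 1-azadiene, giving a dienamine.

As drawn, H3-C3 breaks and H3-N7 forms. Along the chain, C3-C8 rises to a double bond, C8-C9 drops to a single bond, C9-C4 rises to a double bond and C4-N7 drops to a single bond. The saddle point and the minima on both sides were optimised at B3LYP-D3(BJ)/def2-SVP, and every other level here is a single point on those structures. How high is the barrier of this step at each level? How far does it differ from the value at the geometry's own level? And what reaction energy belongs to each level?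

Energies are given in electronic energy at B3LYP-D3(BJ)/def2-SVP in the gas phase and a barrier is counted from the reactant at its lowest located minimum, unless something else is named. The dispersion term is the first item to look at. At B3LYP-D3(BJ)/def2-SVP, in electronic energy, the D3(BJ) dispersion term moves the barrier, counted from the reactant at its lowest located minimum, by 0.5 kcal/mol: the two values count as about the same. The next two levels share a functional and differ in basis set. Going from B3LYP-D3(BJ)/def2-SVP to M06-2X/6-311+G(d,p)//B3LYP-D3(BJ)/def2-SVP, in electronic energy in the gas phase, raises the barrier, counted from the reactant at its lowest located minimum, by 3.1 kcal/mol. For the second of the pair, going from B3LYP-D3(BJ)/def2-SVP to M06-2X/def2-TZVP//B3LYP-D3(BJ)/def2-SVP, in electronic energy in the gas phase, raises the barrier, counted from the reactant at its lowest located minimum, by 3.4 kcal/mol. The next level keeps the basis set of the geometry's own level. Going from B3LYP-D3(BJ)/def2-SVP to PBE0-D3(BJ)/def2-SVP//B3LYP-D3(BJ)/def2-SVP, in electronic energy in the gas phase, lowers the barrier, counted from the reactant at its lowest located minimum, by 2.0 kcal/mol. The last level shares its basis set with the second of the pair. Going from B3LYP-D3(BJ)/def2-SVP to ωB97M-V/def2-TZVP//B3LYP-D3(BJ)/def2-SVP, in electronic energy in the gas phase, raises the barrier, counted from the reactant at its lowest located minimum, by 3.8 kcal/mol.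

What, then, are the barriers themselves, level by level? One set of structures, the saddle point and the minima on both sides as optimised at B3LYP-D3(BJ)/def2-SVP, gives a barrier in electronic energy above the reactant at its lowest located minimum in the gas phase of 25.6 kcal/mol at B3LYP-D3(BJ)/def2-SVP, 26.1 kcal/mol at B3LYP/def2-SVP, 28.7 kcal/mol at M06-2X/6-311+G(d,p), 29.0 kcal/mol at M06-2X/def2-TZVP, 23.6 kcal/mol at PBE0-D3(BJ)/def2-SVP and 29.4 kcal/mol at ωB97M-V/def2-TZVP.

The same minima also give the energy of the whole step. For the geometry's own level and its counterpart, the calculation yields a reaction energy of 4.3 kcal/mol at B3LYP-D3(BJ)/def2-SVP in the gas phase, in electronic energy, between the reactant and the product, each at its lowest located minimum, next to a reaction energy of 5.0 kcal/mol at B3LYP/def2-SVP//B3LYP-D3(BJ)/def2-SVP in the gas phase, in electronic energy, between the reactant and the product, each at its lowest located minimum. The pair that shares a functional brings a reaction energy of 4.0 kcal/mol at M06-2X/6-311+G(d,p)//B3LYP-D3(BJ)/def2-SVP in the gas phase, in electronic energy, between the reactant and the product, each at its lowest located minimum and a reaction energy of 3.8 kcal/mol at M06-2X/def2-TZVP//B3LYP-D3(BJ)/def2-SVP in the gas phase, in electronic energy, between the reactant and the product, each at its lowest located minimum. The remaining two levels give a reaction energy of 3.7 kcal/mol at PBE0-D3(BJ)/def2-SVP//B3LYP-D3(BJ)/def2-SVP in the gas phase, in electronic energy, between the reactant and the product, each at its lowest located minimum and a reaction energy of 4.7 kcal/mol at ωB97M-V/def2-TZVP//B3LYP-D3(BJ)/def2-SVP in the gas phase, in electronic energy, between the reactant and the product, each at its lowest located minimum.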